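I begin with the bonds in `COCC1(C)CC[C:5](=[O+:7][O-:9])[CH2:4]C1>>COC[C@]1(C)CC[C:5]([O:7][OH:9])=[CH:4]C1`. H4-O9 forms and H4-C4 breaks. C4-C5 rises to a double bond and C5-O7 drops to a single bond. C5 and C4 are neighbours in the ring, and C4 carries H4. O7 is drawn with a positive charge and O9 with a negative one. On the right both charges are gone, and the former H4 sits on O9 at the end of a chain of two oxygens on C5.

The step drawn here, read from left to right, is a 1,4-shift of a hydrogen from the syn alkyl group of a carbonyl oxide to its end oxygen.

How high is the saddle point of this hydrogen move? When I say "the barrier", which number do I mean? Which kind of energy, and counted from which minimum? I take these in turn.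

What follows is electronic energy at ωB97M-V/def2-TZVP on geometries from B3LYP-D3(BJ)/def2-SVP in the gas phase, with each barrier counted from the reactant at its lowest located minimum, wherever nothing else is named.

I start with the bare electronic energy, and the saddle point stands at a barrier of 15.5 kcal/mol above the reactant at its lowest located minimum, in electronic energy at ωB97M-V/def2-TZVP//B3LYP-D3(BJ)/def2-SVP in the gas phase.

Zero-point energy is my next stop, and here I write a barrier of 12.9 kcal/mol above the reactant at its lowest located minimum, in electronic energy with zero-point energy at ωB97M-V/def2-TZVP//B3LYP-D3(BJ)/def2-SVP in the gas phase.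

The enthalpy of activation is the difference in enthalpy between the saddle point and the reactant, the heat taken up at constant pressure in reaching the saddle point. For this step I place a barrier of 12.6 kcal/mol above the reactant at its lowest located minimum, in enthalpy at ωB97M-V/def2-TZVP//B3LYP-D3(BJ)/def2-SVP in the gas phase.

Free energy comes next, and I take the harmonic form, which gives a barrier of 13.4 kcal/mol above the reactant at its lowest located minimum, in free energy (harmonic, 1 atm) at ωB97M-V/def2-TZVP//B3LYP-D3(BJ)/def2-SVP in the gas phase.

Now the low modes. Treating them after Grimme, I arrive at a barrier of 13.2 kcal/mol above the reactant at its lowest located minimum, in free energy (low modes after Grimme, 1 atm) at ωB97M-V/def2-TZVP//B3LYP-D3(BJ)/def2-SVP in the gas phase.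

The standard state is my last change of kind. In the harmonic treatment I now have a barrier of 13.4 kcal/mol above the reactant at its lowest located minimum, in free energy (harmonic, 1 M) at ωB97M-V/def2-TZVP//B3LYP-D3(BJ)/def2-SVP in the gas phase. With the low modes after Grimme I have a barrier of 13.2 kcal/mol above the reactant at its lowest located minimum, in free energy (low modes after Grimme, 1 M) at ωB97M-V/def2-TZVP//B3LYP-D3(BJ)/def2-SVP in the gas phase.

One molecule reacts here. Where does the count begin? The minimum at the reactant end of the path is a starting point of its own, and from it I read a barrier of 15.0 kcal/mol above the minimum at the reactant end of the path, in electronic energy at ωB97M-V/def2-TZVP//B3LYP-D3(BJ)/def2-SVP in the gas phase.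

Where does the step lead?

I find a reaction energy of -18.5 kcal/mol between the minima at the two ends of the path, in electronic energy at B3LYP-D3(BJ)/def2-SVP in the gas phase.

I also find a reaction energy of -20.7 kcal/mol between the minima at the two ends of the path, in electronic energy at ωB97M-V/def2-TZVP//B3LYP-D3(BJ)/def2-SVP in the gas phase.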